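The trimethylsilyl member: `C[Si](C)(C)[C@H:8]1[CH:3]=[CH:2][O:9]1>>C[Si](C)(C)/[CH:8]=[CH:3]/[CH:2]=[O:9]`. The 3-cyanophenyl member: `N#Cc1cccc([C@@H:8]2[CH:3]=[CH:2][O:9]2)c1>>N#Cc1cccc(/[CH:8]=[CH:3]/[CH:2]=[O:9])c1`. One class holds both reactions shown: taken from left to right as drawn, either one is a four-electron ring opening of a 2H-oxete.

One group is changed between the two: on C8 the trimethylsilyl member carries a trimethylsilyl group, and the 3-cyanophenyl member carries a 3-cyanophenyl group. On the left-hand side of each reaction stands a four-membered ring made of three carbons and one oxygen, with one double bond in the ring. In the labelled drawings the ring runs C8, C3, C2, O9 and closes back on C8. On the right-hand side of each reaction stands an open chain of the same four atoms, ending in an aldehyde. O9-C8 breaks, which opens the ring. C2-C3 drops to a single bond. C3-C8 rises to a double bond, and O9-C2 rises to a double bond, the carbonyl of the aldehyde. The changed group sits directly on C8 on both sides, so it stands on an atom whose bonds change, and on the right-hand side that atom is the chain end opposite O9. In the trimethylsilyl member the atom bonded to C8 is silicon. In the 3-cyanophenyl member it is a carbon of the benzene ring, and the cyano group stands further off, meta to that carbon.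

Right-hand side less left-hand side, taken between the reactant and the product, each at its lowest located minimum: that is either member's reaction energy; the four reaction energies are electronic energies, computed at B3LYP-D3(BJ)/def2-SVP; reactants and products keep their gas-phase structures, and the solvent model is applied to these in a single-point calculation; two reaction energies within 1.0 kcal/mol of each other are too close to call; otherwise the more negative one is named as the lower. Taken in the gas phase, the reaction energy is -30.5 kcal/mol in the trimethylsilyl member's case and -33.0 kcal/mol in the 3-cyanophenyl member's; the 3-cyanophenyl member's reaction energy is the lower of the two, by 2.5 kcal/mol. In a conductor-like polarizable continuum model of acetonitrile, -31.9 kcal/mol is computed as the reaction energy of the trimethylsilyl member, -35.2 kcal/mol as that of the 3-cyanophenyl member; the 3-cyanophenyl member's reaction energy is the lower of the two, by 3.3 kcal/mol. The 3-cyanophenyl member's reaction energy less the trimethylsilyl member's equals the energy of an exchange on paper, in which the 3-cyanophenyl member's reaction runs forwards and the trimethylsilyl member's backwards. As the medium changes, the trimethylsilyl member's reaction energy shifts by -1.4 kcal/mol, the 3-cyanophenyl member's by -2.2 kcal/mol; the difference was -2.5 kcal/mol and becomes -3.3 kcal/mol: a change of 0.8 kcal/mol. The count for this class covers 368 pairs built from 264 reactions: this change of medium shifts a reaction energy by 1.0 kcal/mol and the difference within a pair by 0.6 kcal/mol, median sizes; in eight pairs out of ten the difference changes by at most 1.1 kcal/mol; a lower member is named in the gas phase in 303 pairs; in the conductor-like model of acetonitrile that member stays lower in 289, gives way in none, and the call is too close in 14; this pair is part of that count. On a further pair from this class, carry the difference in the gas phase over unchanged; eight times out of ten the difference in the conductor-like model of acetonitrile lies within 1.1 kcal/mol of that; the lower member stays the lower in 289 of 303 pairs that can be ranked; for a single reaction energy the median shift is 1.0 kcal/mol, above the difference's 0.6 kcal/mol yet under two times that; what is measured is the change of medium, not the error of the continuum model. This pair: a change of 0.8 kcal/mol in the difference, within the 1.1 kcal/mol that covers eight pairs in ten; in the gas phase as in the conductor-like model of acetonitrile, the lower reaction energy belongs to the 3-cyanophenyl member.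

How often such an estimate holds was counted on some computed cases of the class; for further cases it may hold less often.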